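The question is how high the barrier of this step lies and what its transition state looks like. The forecaster could see the structures of the reaction `FC(F)[CH2:9][OH:7].CC(C)(C)/[CH:8]=[N:5]/C>>FC(F)[CH:9]=[O:7].CC(C)(C)[CH2:8][NH:5]C`, the bonds that change, the level and the medium, and it could see no length and no energy from the calculation. As drawn, from left to right, this step is an uncatalysed transfer of two hydrogens from an alcohol to an imine. Partner A is `[OH:7][CH2:9]C(F)F`, which bears O7, H9, H7 and C9, and partner B is `C/[N:5]=[CH:8]/C(C)(C)C`, which bears N5 and C8. The difluoromethyl group stands beside C9, the tert-butyl group stands on C8, and a methyl group stands on N5. As drawn, H9-C9 and O7-H7 break, while H9-C8 and H7-N5 form. C9-O7 rises to a double bond, and C8-N5 drops to a single bond.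

The forecaster pictured H9 moving from C9 to C8 as a hydride and H7 moving from O7 to N5 as a proton in a single coupled event. The forecaster reasoned that the difluoromethyl group would make C9 a poorer hydride donor and would raise the barrier. It argued that the more acidic hydroxyl would help the proton half, but that the hydride half should dominate the cost. It reasoned that two stretching bonds with no metal to organise the motion would add to that cost. It inferred a figure for the barrier from these arguments. The forecaster reasoned that the acidic hydroxyl and the basic nitrogen would pair up readily, so that H7-N5 should be shorter than H9-C8 at the saddle point. Both bonds were expected to stay stretched beyond normal bond lengths. The forecaster judged that the whole step would be close to thermoneutral and slightly uphill, so the transition state should sit near the middle of the path.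

Now to the calculation. Energies are given in electronic energy at ωB97X-D/def2-TZVP//B3LYP-D3(BJ)/def2-SVP in the gas phase and a barrier is counted from the separated molecules, unless something else is named. The frontier orbitals of the two molecules come first. Partner A has the HOMO of partner A at -7.9 eV at B3LYP-D3(BJ)/def2-SVP and the LUMO of partner A at 1.4 eV at B3LYP-D3(BJ)/def2-SVP. Partner B has the HOMO of partner B at -6.7 eV at B3LYP-D3(BJ)/def2-SVP and the LUMO of partner B at 0.1 eV at B3LYP-D3(BJ)/def2-SVP. The gap from the HOMO of partner A to the LUMO of partner B at B3LYP-D3(BJ)/def2-SVP, 8.0 eV, and the gap from the HOMO of partner B to the LUMO of partner A at B3LYP-D3(BJ)/def2-SVP, 8.1 eV, are about the same.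

The climb can then be divided between the partners: the 80.7 kcal/mol of electronic energy to distort partner A, the 11.3 kcal/mol of electronic energy to distort partner B and the electronic interaction energy of -75.6 kcal/mol between them add up to the barrier of 16.4 kcal/mol in electronic energy above the separated molecules at B3LYP-D3(BJ)/def2-SVP in the gas phase. The reference figure for the step is a barrier of 25.5 kcal/mol above the separated molecules, in electronic energy at ωB97X-D/def2-TZVP//B3LYP-D3(BJ)/def2-SVP in the gas phase. The blind forecast of 35.0 kcal/mol for the barrier in electronic energy above the separated molecules at ωB97X-D/def2-TZVP//B3LYP-D3(BJ)/def2-SVP in the gas phase lies 9.5 kcal/mol over the calculated value. Seen from end to end, the step has a reaction energy that comes to 3.6 kcal/mol between the separate, relaxed molecules of the two sides, in electronic energy at ωB97X-D/def2-TZVP//B3LYP-D3(BJ)/def2-SVP in the gas phase.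

The geometry comes next, bond by bond. The bonds that break begin with an H9-C9 distance of 1.11 Å at the reactant end of the path and an O7-H7 distance of 0.99 Å. At the saddle point the same bonds show an H9-C9 distance of 1.27 Å at the transition state and an O7-H7 distance of 1.50 Å. The new bond to C8 finishes with an H9-C8 distance of 1.12 Å at the product end of the path. The optimised saddle point has an H9-C8 distance of 1.54 Å at the transition state. The forecast of 1.38 Å for H9-C8 is 0.16 Å shorter than the calculated value. The new bond to N5 finishes with an H7-N5 distance of 1.02 Å at the product end of the path. The same saddle point has an H7-N5 distance of 1.09 Å at the transition state. The forecast of 1.28 Å for H7-N5 is 0.19 Å longer than the calculated value.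

The last question is how far each bond has come. The charges are IAO charges and the bond orders are of Wiberg's kind, in the IAO basis, at B3LYP-D3(BJ)/def2-SVP. The bond order of H9-C8 at the transition state, 0.31, is smaller than that of H7-N5, 0.69, and the bond order of O7-H7 at the transition state, 0.20, is smaller than that of H9-C9, 0.59. H9-C8 has made 34% of its change in bond order at the transition state, while H7-N5 has made 72% of its change in bond order. H9-C9 has made 37% of its change in bond order, while O7-H7 has made 74% of its change in bond order. On average the four forming and breaking bonds stand at 54% of their change in bond order. The step has a synchronicity of 0.77 at the transition state. Between the partners, partner A has taken up 0.11 e of charge at the transition state, and partner B has given up 0.11 e of charge at the transition state. Along the path the bonds change in one stage. The blind forecast that the transition state would be central holds: the transition state is central.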